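Exam question: what barrier and what reaction energy does each level of theory give for this step on one set of geometries?

Six reacting atoms form the ring in which the bonds change at the saddle point of the step `CC(=O)[CH2:2][C@H:7](C(F)(F)F)[O:4][C:5](C)=[O:8]>>CC(=O)/[CH:2]=[CH:7]/C(F)(F)F.C[C:5](=[O:4])[OH:8]`. The ring runs through H2, C2, C7, O4, C5 and O8. As drawn, from left to right, this step is an ester pyrolysis (syn elimination of an acid from a carboxylic or carbonic ester).

In the reactant, C7 carries the trifluoromethyl group and the ester oxygen O4, and C2 stands between C7 and the carbonyl group of the ketone, with H2 on C2. O8 is the carbonyl oxygen of the ester. H2-O8 forms, while H2-C2 and C7-O4 break. C2-C7 rises to a double bond, O4-C5 rises to a double bond, and C5-O8 drops to a single bond. The saddle point is s-cis: the non-reacting carbonyl group on C2 has its oxygen on the same side of its bond to C2 as the forming double bond C2-C7. The saddle point and the minima on both sides were optimised at B3LYP-D3(BJ)/def2-SVP, and every other level is a single point on those geometries. How high is the barrier at each level, what is the reaction energy at each, and how far does each barrier stand from the value at the geometry's own level?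

The level is B3LYP-D3(BJ)/def2-SVP in the gas phase, the energies are given in electronic energy and a barrier is counted from the reactant at its lowest located minimum, unless something else is named. Here the step has a 39.7 kcal/mol barrier above the reactant at its lowest located minimum, in electronic energy at B3LYP-D3(BJ)/def2-SVP in the gas phase.

The single points begin on the basis set of the geometry's own level, where the calculation gives a 39.9 kcal/mol barrier above the reactant at its lowest located minimum, in electronic energy at PBE0-D3(BJ)/def2-SVP//B3LYP-D3(BJ)/def2-SVP in the gas phase. With that method on the second basis set, the saddle point carries a 39.3 kcal/mol barrier above the reactant at its lowest located minimum, in electronic energy at PBE0-D3(BJ)/def2-TZVP//B3LYP-D3(BJ)/def2-SVP in the gas phase. A second method, taken on each basis set in turn, has a 43.3 kcal/mol barrier above the reactant at its lowest located minimum, in electronic energy at ωB97X-D/def2-SVP//B3LYP-D3(BJ)/def2-SVP in the gas phase on the first. On the second basis set it has a 43.0 kcal/mol barrier above the reactant at its lowest located minimum, in electronic energy at ωB97X-D/def2-TZVP//B3LYP-D3(BJ)/def2-SVP in the gas phase. The last method, on the second basis set alone, has a 43.2 kcal/mol barrier above the reactant at its lowest located minimum, in electronic energy at ωB97M-V/def2-TZVP//B3LYP-D3(BJ)/def2-SVP in the gas phase.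

Now the reaction energies, in the same order of levels. At the geometry's own level the step has a reaction energy of 20.3 kcal/mol between the separate, relaxed molecules of the two sides, in electronic energy at B3LYP-D3(BJ)/def2-SVP in the gas phase. The next method yields a reaction energy of 23.6 kcal/mol between the separate, relaxed molecules of the two sides, in electronic energy at PBE0-D3(BJ)/def2-SVP//B3LYP-D3(BJ)/def2-SVP in the gas phase and a reaction energy of 18.3 kcal/mol between the separate, relaxed molecules of the two sides, in electronic energy at PBE0-D3(BJ)/def2-TZVP//B3LYP-D3(BJ)/def2-SVP in the gas phase. The method after it yields a reaction energy of 22.3 kcal/mol between the separate, relaxed molecules of the two sides, in electronic energy at ωB97X-D/def2-SVP//B3LYP-D3(BJ)/def2-SVP in the gas phase and a reaction energy of 16.9 kcal/mol between the separate, relaxed molecules of the two sides, in electronic energy at ωB97X-D/def2-TZVP//B3LYP-D3(BJ)/def2-SVP in the gas phase. The last single point has a reaction energy of 18.3 kcal/mol between the separate, relaxed molecules of the two sides, in electronic energy at ωB97M-V/def2-TZVP//B3LYP-D3(BJ)/def2-SVP in the gas phase.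

How far, then, does each of these barriers stand from the value at the geometry's own level? Taking the single points in the same order, with B3LYP-D3(BJ)/def2-SVP as the reference, PBE0-D3(BJ)/def2-SVP//B3LYP-D3(BJ)/def2-SVP moves the barrier, counted from the reactant at its lowest located minimum, by no more than 0.2 kcal/mol, in electronic energy in the gas phase: the two values count as about the same. For the second basis set of that method, with B3LYP-D3(BJ)/def2-SVP as the reference, PBE0-D3(BJ)/def2-TZVP//B3LYP-D3(BJ)/def2-SVP moves the barrier, counted from the reactant at its lowest located minimum, by no more than 0.4 kcal/mol, in electronic energy in the gas phase: the two values count as about the same. Turning to the second method, with B3LYP-D3(BJ)/def2-SVP as the reference, ωB97X-D/def2-SVP//B3LYP-D3(BJ)/def2-SVP gives a barrier, counted from the reactant at its lowest located minimum, that is 3.6 kcal/mol higher, in electronic energy in the gas phase. On its second basis set, with B3LYP-D3(BJ)/def2-SVP as the reference, ωB97X-D/def2-TZVP//B3LYP-D3(BJ)/def2-SVP gives a barrier, counted from the reactant at its lowest located minimum, that is 3.3 kcal/mol higher, in electronic energy in the gas phase. For the last method, with B3LYP-D3(BJ)/def2-SVP as the reference, ωB97M-V/def2-TZVP//B3LYP-D3(BJ)/def2-SVP gives a barrier, counted from the reactant at its lowest located minimum, that is 3.5 kcal/mol higher, in electronic energy in the gas phase.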